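I start with the drawn structures. `COC(=O)[CH:2]=[N+:1]=[N-:9]` carries a methyl ester group on C2, and C2 also bears one hydrogen. N1 is bonded to C2 and holds the positive formal charge. N9 stands at the end of the chain and holds the negative one. `CS(=O)(=O)/[N:7]=[CH:8]/C` carries a methanesulfonyl group on N7. C8 bears a methyl group and one hydrogen. The whole reaction reads `COC(=O)[CH:2]=[N+:1]=[N-:9].CS(=O)(=O)/[N:7]=[CH:8]/C>>COC(=O)[C@@H:2]1[N:1]=[N:9][N:7](S(C)(=O)=O)[C@@H:8]1C`. C2-C8 forms. N9-N7 forms. So C2, N1, N9, N7 and C8 close a ring of five atoms. C2-N1 drops to a single bond. C8-N7 drops to a single bond. The ester group stays on C2, the sulfonyl group on N7 and the methyl group on C8.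

The step drawn here, read from left to right, is a 1,3-dipolar cycloaddition of a diazo compound to an imine.

That settles the structures. Now the open questions. How high is the saddle point of this step? What number do I quote for that same saddle point when I change the kind of energy? I fix my convention here: barriers are counted from the separated molecules; unless something else is named they are given in electronic energy, in the gas phase, at ωB97M-V/def2-TZVP//B3LYP-D3(BJ)/def2-SVP.

I begin with the bare electronic energy. The calculation gives a barrier in electronic energy above the separated molecules at ωB97M-V/def2-TZVP//B3LYP-D3(BJ)/def2-SVP in the gas phase that comes to 12.9 kcal/mol.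

Zero-point energy is my next stop. Here I write down a barrier in electronic energy with zero-point energy above the separated molecules at ωB97M-V/def2-TZVP//B3LYP-D3(BJ)/def2-SVP in the gas phase that comes to 14.5 kcal/mol. As a shift, going from electronic energy to electronic energy with zero-point energy at B3LYP-D3(BJ)/def2-SVP in the gas phase raises the barrier, counted from the separated molecules, by 1.6 kcal/mol.

On to enthalpy. The same saddle point now has a barrier in enthalpy above the separated molecules at ωB97M-V/def2-TZVP//B3LYP-D3(BJ)/def2-SVP in the gas phase that comes to 13.8 kcal/mol. As a shift, going from electronic energy to enthalpy at B3LYP-D3(BJ)/def2-SVP in the gas phase moves the barrier, counted from the separated molecules, by 0.9 kcal/mol, which counts as about the same.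

Now free energy. I note a barrier in free energy (harmonic, 1 atm) above the separated molecules at ωB97M-V/def2-TZVP//B3LYP-D3(BJ)/def2-SVP in the gas phase that comes to 27.8 kcal/mol. Again I take the shift: going from electronic energy to free energy (harmonic, 1 atm) at B3LYP-D3(BJ)/def2-SVP in the gas phase raises the barrier, counted from the separated molecules, by 14.9 kcal/mol.

Now the low modes. I get a barrier in free energy (low modes after Grimme, 1 atm) above the separated molecules at ωB97M-V/def2-TZVP//B3LYP-D3(BJ)/def2-SVP in the gas phase that comes to 28.8 kcal/mol. The matching shift is plain: going from electronic energy to free energy (low modes after Grimme, 1 atm) at B3LYP-D3(BJ)/def2-SVP in the gas phase raises the barrier, counted from the separated molecules, by 15.9 kcal/mol.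

One choice remains, the standard state. The standard state of a free energy for a dissolved species is the reference concentration at which every species in the balance is counted. I change to that reference now. With harmonic modes I have a barrier in free energy (harmonic, 1 M) above the separated molecules at ωB97M-V/def2-TZVP//B3LYP-D3(BJ)/def2-SVP in the gas phase that comes to 25.9 kcal/mol. With the Grimme treatment I have a barrier in free energy (low modes after Grimme, 1 M) above the separated molecules at ωB97M-V/def2-TZVP//B3LYP-D3(BJ)/def2-SVP in the gas phase that comes to 26.9 kcal/mol.

Last, I go to the ring at the end of the path. The step has a reaction energy in electronic energy between the minima at the two ends of the path at B3LYP-D3(BJ)/def2-SVP in the gas phase that comes to -2.8 kcal/mol. It also has a reaction energy in electronic energy between the minima at the two ends of the path at ωB97M-V/def2-TZVP//B3LYP-D3(BJ)/def2-SVP in the gas phase that comes to -8.3 kcal/mol.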